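How high is the barrier of `Fc1ccccc1[C@@H:2]1[CH2:4][C:5](C(F)(F)F)=[N:8]1>>Fc1ccccc1/[CH:2]=[N:8]\[C:5](C(F)(F)F)=[CH2:4]`, when several numbers can all be called the barrier?

Begin with the bonds. One bond has to break, C4-C2, and no bond forms between atoms that were apart. The other changes happen between atoms already bonded: C4-C5 rises to a double bond, N8-C2 rises to a double bond, and C5-N8 drops to a single bond. So the carbon-nitrogen double bond moves from one side of N8 to the other. C2 keeps its fluorophenyl group, and C5 keeps its trifluoromethyl group. The four-membered ring of the reactant is gone in the product.

The step drawn here, read from left to right, is a four-electron ring opening of a 1-azetine.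

Three questions are open. How high does the saddle point stand above the reactant? Does that height change from one kind of energy to the next? And from which minimum does the count start?

What follows is electronic energy at ωB97M-V/def2-TZVP on geometries from B3LYP-D3(BJ)/def2-SVP in the gas phase wherever nothing else is named, with each barrier counted from the reactant at its lowest located minimum. In those terms, the ring opening has a 39.7 kcal/mol barrier in electronic energy above the reactant at its lowest located minimum at ωB97M-V/def2-TZVP//B3LYP-D3(BJ)/def2-SVP in the gas phase.

Now to the kinds of energy, one at a time, starting from this bare electronic energy. Zero-point energy is the energy of vibration that a molecule retains even at absolute zero. With it included, the step faces a 37.9 kcal/mol barrier in electronic energy with zero-point energy above the reactant at its lowest located minimum at ωB97M-V/def2-TZVP//B3LYP-D3(BJ)/def2-SVP in the gas phase. Enthalpy is next in line, and there the step faces a 37.8 kcal/mol barrier in enthalpy above the reactant at its lowest located minimum at ωB97M-V/def2-TZVP//B3LYP-D3(BJ)/def2-SVP in the gas phase. Free energy comes next, and the harmonic treatment brings a 38.0 kcal/mol barrier in free energy (harmonic, 1 atm) above the reactant at its lowest located minimum at ωB97M-V/def2-TZVP//B3LYP-D3(BJ)/def2-SVP in the gas phase. The correction can also be read as a shift alone. Going from electronic energy to free energy (harmonic, 1 atm) at B3LYP-D3(BJ)/def2-SVP in the gas phase lowers the barrier, counted from the reactant at its lowest located minimum, by 1.7 kcal/mol. Low modes can be treated after Grimme, and the step then has a 38.0 kcal/mol barrier in free energy (low modes after Grimme, 1 atm) above the reactant at its lowest located minimum at ωB97M-V/def2-TZVP//B3LYP-D3(BJ)/def2-SVP in the gas phase. The standard state is the last thing to vary, and with the low modes still after Grimme the step has a 38.0 kcal/mol barrier in free energy (low modes after Grimme, 1 M) above the reactant at its lowest located minimum at ωB97M-V/def2-TZVP//B3LYP-D3(BJ)/def2-SVP in the gas phase.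

One question remains: where does the count start? The path has a minimum of its own at its reactant end. Back in electronic energy, the ring opening has a 39.7 kcal/mol barrier in electronic energy above the minimum at the reactant end of the path at ωB97M-V/def2-TZVP//B3LYP-D3(BJ)/def2-SVP in the gas phase.

Where does the step lead? To `C=C(/N=C\c1ccccc1F)C(F)(F)F`. The ring opening has a reaction energy of -2.2 kcal/mol in electronic energy between the minima at the two ends of the path at ωB97M-V/def2-TZVP//B3LYP-D3(BJ)/def2-SVP in the gas phase. The step has a reaction energy of -8.3 kcal/mol in electronic energy between the minima at the two ends of the path at B3LYP-D3(BJ)/def2-SVP in the gas phase.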